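In the six-membered ring of `C[c:2]1[cH:1][cH:4]c(=O)o[cH:7]1`, a methyl group sits on C2, C1 links C2 to C4, C4 stands next to the carbonyl carbon, and C7 is bonded to the ring oxygen. In `c1csc([C:3]#[CH:9])c1`, C3 of the triple bond bears the thiophene ring, while C9 is the terminal carbon with its hydrogen. The step as drawn is `C[c:2]1[cH:1][cH:4]c(=O)o[cH:7]1.c1csc([C:3]#[CH:9])c1>>C[C:2]1=[CH:1][C@@H:4]2C(=O)O[C@H:7]1[CH:9]=[C:3]2c1cccs1`. As drawn, from left to right, this step is a Diels-Alder reaction of a 2-pyrone with an alkyne.

Setting the two sides against each other, the new bonds are C4-C3 and C7-C9. C3-C9 drops to a double bond, C4-C1 drops to a single bond, C2-C7 drops to a single bond, and C1-C2 rises to a double bond. The carbonyl carbon and the ring oxygen remain in the product, linking C4 to C7.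

The saddle point and the minima on both sides were optimised at B3LYP-D3(BJ)/def2-SVP, and two further levels are single points on those structures. How high is the barrier at the level of the optimisation? What does each further level do to that number? For the energies that come, the level is B3LYP-D3(BJ)/def2-SVP in the gas phase and the energies are given in electronic energy, unless something else is named; a barrier is counted from the separated molecules. Of the two single points, one differs from the optimisation level in its basis set alone, the other in functional and basis set. Beginning with the one that differs in basis set, in electronic energy in the gas phase, the change from B3LYP-D3(BJ)/def2-SVP to B3LYP-D3(BJ)/6-31G(d)//B3LYP-D3(BJ)/def2-SVP lowers the barrier, counted from the separated molecules, by 1.5 kcal/mol. For the other single point, in electronic energy in the gas phase, the change from B3LYP-D3(BJ)/def2-SVP to ωB97X-D/6-311+G(d,p)//B3LYP-D3(BJ)/def2-SVP raises the barrier, counted from the separated molecules, by 7.3 kcal/mol.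

Now the barriers themselves. The optimisation level yields a barrier in electronic energy above the separated molecules at B3LYP-D3(BJ)/def2-SVP in the gas phase that comes to 16.1 kcal/mol. The single point in the other basis set yields a barrier in electronic energy above the separated molecules at B3LYP-D3(BJ)/6-31G(d)//B3LYP-D3(BJ)/def2-SVP in the gas phase that comes to 14.6 kcal/mol. The remaining single point yields a barrier in electronic energy above the separated molecules at ωB97X-D/6-311+G(d,p)//B3LYP-D3(BJ)/def2-SVP in the gas phase that comes to 23.4 kcal/mol.

The same three levels also describe the two ends of the step. The optimisation level assigns it a -39.8 kcal/mol reaction energy in electronic energy between the separate, relaxed molecules of the two sides at B3LYP-D3(BJ)/def2-SVP in the gas phase. The single point in the other basis set assigns it a -40.3 kcal/mol reaction energy in electronic energy between the separate, relaxed molecules of the two sides at B3LYP-D3(BJ)/6-31G(d)//B3LYP-D3(BJ)/def2-SVP in the gas phase. The remaining single point assigns it a -41.1 kcal/mol reaction energy in electronic energy between the separate, relaxed molecules of the two sides at ωB97X-D/6-311+G(d,p)//B3LYP-D3(BJ)/def2-SVP in the gas phase.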